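How much does the barrier of this step differ from one level of theory to the next, and where do I start?

Start with the bonds. Two have to be made in `COC[N:7]=[N+:2]=[N-:8].FC(F)(F)C[C:1]#[CH:5]>>COC[n:7]1[n:2][n:8][cH:5][c:1]1CC(F)(F)F`: N7-C1 and N8-C5. None has to break as drawn. The end nitrogens of the azide chain, N7 and N8, each reach one carbon of the triple bond. N2 stays between them and C1 stays joined to C5, so the product is a five-membered ring of N7, N2, N8, C5 and C1. N7 keeps its methoxymethyl group, C1 keeps the methylene that bears the trifluoromethyl group, and C5 keeps its hydrogen.

The step drawn here, read from left to right, is a 1,3-dipolar cycloaddition of an azide to an alkyne.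

The saddle point and the minima on both sides were optimised at B3LYP-D3(BJ)/def2-SVP in gas phase, and that is the geometry's own level. Every other level here is a single point on those structures. So the open questions are plain ones. How high is the saddle point above the two molecules at the geometry's own level? What is the reaction energy there? And how far does each other level stand from those values?

One convention comes before any energy: what follows is electronic energy at B3LYP-D3(BJ)/def2-SVP in the gas phase, with each barrier counted from the separated molecules, wherever nothing else is named.

The calculation gives this step a barrier that comes to 12.6 kcal/mol above the separated molecules, in electronic energy at B3LYP-D3(BJ)/def2-SVP in the gas phase. For the whole step it has a reaction energy that comes to -77.4 kcal/mol between the separate, relaxed molecules of the two sides, in electronic energy at B3LYP-D3(BJ)/def2-SVP in the gas phase.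

Now change one thing at a time, beginning with the basis set and keeping the functional of the geometry. This single point yields a barrier that comes to 11.6 kcal/mol above the separated molecules, in electronic energy at B3LYP-D3(BJ)/6-31G(d)//B3LYP-D3(BJ)/def2-SVP in the gas phase. For the two ends it yields a reaction energy that comes to -78.5 kcal/mol between the separate, relaxed molecules of the two sides, in electronic energy at B3LYP-D3(BJ)/6-31G(d)//B3LYP-D3(BJ)/def2-SVP in the gas phase. Going from B3LYP-D3(BJ)/def2-SVP to B3LYP-D3(BJ)/6-31G(d)//B3LYP-D3(BJ)/def2-SVP, in electronic energy in the gas phase, moves the barrier, counted from the separated molecules, by 1.0 kcal/mol: the two values count as about the same.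

Next, keep that basis set and change the functional. Here the step has a barrier that comes to 16.3 kcal/mol above the separated molecules, in electronic energy at M06-2X/6-31G(d)//B3LYP-D3(BJ)/def2-SVP in the gas phase. Its two ends are separated by a reaction energy that comes to -81.9 kcal/mol between the separate, relaxed molecules of the two sides, in electronic energy at M06-2X/6-31G(d)//B3LYP-D3(BJ)/def2-SVP in the gas phase. Going from B3LYP-D3(BJ)/def2-SVP to M06-2X/6-31G(d)//B3LYP-D3(BJ)/def2-SVP, in electronic energy in the gas phase, raises the barrier, counted from the separated molecules, by 3.7 kcal/mol.

Then stay with this second functional and change the basis set. That single point yields a barrier that comes to 21.4 kcal/mol above the separated molecules, in electronic energy at M06-2X/def2-TZVP//B3LYP-D3(BJ)/def2-SVP in the gas phase. The two ends now come with a reaction energy that comes to -72.5 kcal/mol between the separate, relaxed molecules of the two sides, in electronic energy at M06-2X/def2-TZVP//B3LYP-D3(BJ)/def2-SVP in the gas phase. Going from B3LYP-D3(BJ)/def2-SVP to M06-2X/def2-TZVP//B3LYP-D3(BJ)/def2-SVP, in electronic energy in the gas phase, raises the barrier, counted from the separated molecules, by 8.8 kcal/mol.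

One functional remains, and it goes back to the basis set of the geometry's own level. The step has a barrier that comes to 12.6 kcal/mol above the separated molecules, in electronic energy at PBE0-D3(BJ)/def2-SVP//B3LYP-D3(BJ)/def2-SVP in the gas phase. Its two ends come with a reaction energy that comes to -86.5 kcal/mol between the separate, relaxed molecules of the two sides, in electronic energy at PBE0-D3(BJ)/def2-SVP//B3LYP-D3(BJ)/def2-SVP in the gas phase. Going from B3LYP-D3(BJ)/def2-SVP to PBE0-D3(BJ)/def2-SVP//B3LYP-D3(BJ)/def2-SVP, in electronic energy in the gas phase, moves the barrier, counted from the separated molecules, by 0.0 kcal/mol: the two values count as about the same.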